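I write the step down: `c12c(cccc1)nc(o2)C(=O)/[CH:7]=[CH:1]/c1ccccn1.[CH:5]1C[CH:6]=[CH:3][CH:9]=1.FC(F)(c1cc(NC(=S)NC2CCCCC2)cc(c1)C(F)(F)F)F>>c1cc(ncc1)[C@@H:1]1[C@H:6]2[CH:3]=[CH:9][C@@H:5]([C@H:7]1C(=O)c1nc3ccccc3o1)C2.C1C(CCCC1)NC(=S)Nc1cc(C(F)(F)F)cc(c1)C(F)(F)F`. Now I read the groups. C7 carries the carbonyl group, and that carbonyl carbon also bears a benzoxazole ring. C1, the other alkene carbon, carries a pyridine ring, joined through the carbon next to its nitrogen. In the cyclopentadiene, C6 and C5 are the outer carbons of the diene, and the ring methylene joins them. C3 and C9 lie between those two in the chain and carry only hydrogen. The aryl cyclohexyl thiourea has two trifluoromethyl groups on its aryl ring, and it stands unchanged on both sides of the arrow. As drawn, the step is a Diels-Alder reaction of an unsaturated carbonyl compound with a thiourea beside it.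

Now the bonds. C1-C6 forms. C7-C5 forms. In the product the ring methylene bridges C6 and C5. C7-C1 becomes a single bond. C6-C3 drops to a single bond, and C9-C5 does too. C3-C9 rises to a double bond. That is my list, and I move on.

Three questions stand open. Which new bond is shorter at the transition state? How far has each bond changed there? What is the barrier? The origin of the structures and energies is OrbMol v2, which is a neural network potential. The potential was fitted to ωB97M-V/def2-TZVPD. A small network trained on related steps at the potential's target DFT level corrected both geometries and energies.

I take the lengths. The saddle point shows lengths of 2.02 Å for C1-C6 and 2.50 Å for C7-C5. Beside them I set a C1-C6 distance of 1.57 Å at the path's end and a C7-C5 distance of 1.58 Å at the path's end.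

On to the second question. I note that GFN2-xTB gave the Wiberg bond orders. For the new bonds I read C1-C6 with a bond order of 0.42 at the saddle point and C7-C5 with a bond order of 0.17. The double bonds as drawn give C7-C1 with a bond order of 1.37, C6-C3 with a bond order of 1.39 and C9-C5 with a bond order of 1.53. For the link between the two double bonds of the cyclopentadiene I read C3-C9 with a bond order of 1.38.

That leaves the energy. I fix the convention: barriers count from the starting minimum, in gas-phase electronic energy; in that minimum the molecules form one complex. How high is the climb? The computation shows an activation barrier of 14.3 kcal/mol. And where do the two sides stand? For the whole step I write down an energy change of -20.8 kcal/mol from the first minimum to the last, where the products remain together as one complex. Just one starting arrangement and conformer of the partners was followed. The drawing leaves out a hydrogen bond from a hydrogen on nitrogen of the aryl cyclohexyl thiourea to a carbonyl oxygen, present at all three points. The carbonyl group on the alkene lies under the diene (endo), and the other approach is not told here.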